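The cyano member is drawn as `N#C/[CH:7]=[CH:8]/[CH:6]=[CH2:1].CC1(C)CC(C)(C)[C:4]1=[S:9]>>CC1(C)CC(C)(C)[C:4]12[C@H:7](C#N)[CH:8]=[CH:6][CH2:1][S:9]2`, and the methyl member as `C/[CH:7]=[CH:8]/[CH:6]=[CH2:1].CC1(C)CC(C)(C)[C:4]1=[S:9]>>CC1(C)CC(C)(C)[C:4]12[C@H:7](C)[CH:8]=[CH:6][CH2:1][S:9]2`.

One class holds both reactions shown: taken from left to right as drawn, either one is a hetero-Diels-Alder reaction of a diene with a thiocarbonyl compound.

The cyano member and the methyl member share one partner on the left-hand side: a thiocarbonyl compound built on a four-membered carbon ring, with two methyl groups on each ring carbon flanking the thiocarbonyl carbon. That thiocarbonyl carbon is C4, and its sulfur is S9. The other partner in each reaction is an open-chain diene, in which a terminal methylene carbon, C1, is double-bonded to C6, C6 is singly bonded to C8, and C8 is double-bonded to C7. The right-hand side of each reaction is one molecule: a six-membered ring of one sulfur and five carbons, which shares one carbon with the four-membered ring. Around that new ring the atoms run C4, C7, C8, C6, C1, S9 and back to C4. Two bonds form, C7-C4 and C1-S9. C4-S9 drops to a single bond, C7-C8 drops to a single bond, C6-C1 drops to a single bond, and C8-C6 rises to a double bond. The one group changed is the substituent on C7: a cyano group in the cyano member, a methyl group in the methyl member. On the left-hand side it stands on the diene end opposite C1; on the right-hand side it stands on the ring carbon C7, next to C4 and C8. C7 forms one of the two new bonds, so the group sits directly on an atom whose bonds change.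

For both members the reaction energy is taken between the separate, relaxed molecules of the two sides, right-hand side less left-hand side; structures are not part of the comparison: reactants and products are those optimised at B3LYP-D3(BJ)/def2-SVP for both levels; lower means further towards the negative; at 1.0 kcal/mol or less apart, two reaction energies are too close to call; the four reaction energies are electronic energies, computed for the gas phase. The reaction energies at B3LYP-D3(BJ)/def2-SVP are -27.8 kcal/mol (the cyano member) and -20.3 kcal/mol (the methyl member); the cyano member's reaction energy is the lower of the two, by 7.5 kcal/mol. At ωB97M-V/def2-TZVP the reaction energy of the cyano member is -32.0 kcal/mol and that of the methyl member -24.0 kcal/mol; the two differ by 8.0 kcal/mol, with the cyano member the lower. The difference, the methyl member's reaction energy less the cyano member's, is itself a reaction energy: that of a formal exchange, the methyl member's reaction run forwards and the cyano member's run backwards. The cyano member's reaction energy shifts by -4.2 kcal/mol between B3LYP-D3(BJ)/def2-SVP and ωB97M-V/def2-TZVP; the methyl member's shifts by -3.7 kcal/mol; with its sign, the difference is +7.5 kcal/mol before and +8.0 kcal/mol after the change, 0.5 kcal/mol apart. For this class the count runs over 32 pairs, which draw on 54 reactions: signs aside, the median is 3.8 kcal/mol for a reaction energy's shift and 0.5 kcal/mol for a difference's change, and 1.1 kcal/mol bounds the change in eight pairs out of ten; a lower member can be named at B3LYP-D3(BJ)/def2-SVP in 26 pairs: at ωB97M-V/def2-TZVP the same member is lower in 22, the other in 1, and the call is too close in 3; this pair is one of the pairs counted for the class. Looking ahead to the next pair of this class, the difference at B3LYP-D3(BJ)/def2-SVP serves as the estimate at ωB97M-V/def2-TZVP, to within 1.1 kcal/mol eight times out of ten; the ranking is kept in 22 of 26 ranked pairs; single reaction energies are shifted at least twice as much, 3.8 kcal/mol against 0.5 kcal/mol in the median; whether either level is right in itself, these counts do not say. Held against that rule, this pair's difference changes by 0.5 kcal/mol, within the rule's 1.1 kcal/mol; at B3LYP-D3(BJ)/def2-SVP as at ωB97M-V/def2-TZVP, the lower reaction energy belongs to the cyano member.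

How often such an estimate holds was counted on some computed cases of the class; for further cases it may hold less often.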